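`CC(C)(C)OC(=O)[C:5]#[C:7][CH2:9][O:4][CH:3]=[CH2:2]`

A: Start with the bonds. C2-C5 forms and O4-C9 breaks. Those are the only two that are made or lost outright in `CC(C)(C)OC(=O)[C:5]#[C:7][CH2:9][O:4][CH:3]=[CH2:2]>>CC(C)(C)OC(=O)[C:5]([CH2:2][CH:3]=[O:4])=[C:7]=[CH2:9]`.
B: And the bonds in between?
A: C3-O4 rises to a double bond, which gives the aldehyde. C9-C7 rises to a double bond too. C2-C3 drops to a single bond. The triple bond C7-C5 drops to a double bond, and with C9-C7 it makes up the allene of `[CH2:9]=[C:7]=[C:5]([CH2:2][CH:3]=[O:4])C(=O)OC(C)(C)C`.
B: The reacting atoms C2, C3, O4, C9, C7 and C5 close a ring of six atoms at the transition state. One molecule goes in and one comes out. How high is the saddle point, and in which kind of energy do we quote it?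
A: A convention comes ahead of any number: unless something else is named, an energy here is an electronic energy at ωB97M-V/def2-TZVP on geometries from B3LYP-D3(BJ)/def2-SVP in the gas phase, and a barrier is counted from the reactant at its lowest located minimum.
B: Then the bare number, please.
A: The calculation finds a barrier of 31.4 kcal/mol in electronic energy above the reactant at its lowest located minimum at ωB97M-V/def2-TZVP//B3LYP-D3(BJ)/def2-SVP in the gas phase.
B: What does the zero-point energy do to it?
A: On that correction, going from electronic energy to electronic energy with zero-point energy at B3LYP-D3(BJ)/def2-SVP in the gas phase lowers the barrier, counted from the reactant at its lowest located minimum, by 1.7 kcal/mol. The result is a barrier of 29.7 kcal/mol in electronic energy with zero-point energy above the reactant at its lowest located minimum at ωB97M-V/def2-TZVP//B3LYP-D3(BJ)/def2-SVP in the gas phase.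
B: Next the thermal terms. Where does the enthalpy land?
A: The computed value is a barrier of 29.4 kcal/mol in enthalpy above the reactant at its lowest located minimum at ωB97M-V/def2-TZVP//B3LYP-D3(BJ)/def2-SVP in the gas phase.
B: And with the entropy term included, all vibrations harmonic?
A: That step leads to a barrier of 30.8 kcal/mol in free energy (harmonic, 1 atm) above the reactant at its lowest located minimum at ωB97M-V/def2-TZVP//B3LYP-D3(BJ)/def2-SVP in the gas phase. Seen against the starting kind, going from electronic energy to free energy (harmonic, 1 atm) at B3LYP-D3(BJ)/def2-SVP in the gas phase moves the barrier, counted from the reactant at its lowest located minimum, by 0.6 kcal/mol, which counts as about the same.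
B: Does the standard state matter for a single molecule that rearranges?
A: With the other standard state the saddle point stands at a barrier of 30.8 kcal/mol in free energy (harmonic, 1 M) above the reactant at its lowest located minimum at ωB97M-V/def2-TZVP//B3LYP-D3(BJ)/def2-SVP in the gas phase.
B: From where do we count? There is only one reactant, but the path ends in a minimum of its own.
A: For that question the step has a barrier of 31.4 kcal/mol in electronic energy above the minimum at the reactant end of the path at ωB97M-V/def2-TZVP//B3LYP-D3(BJ)/def2-SVP in the gas phase.
B: The chain has soft vibrations. How are they handled?
A: In the treatment after Grimme the entropy of each vibration is interpolated between that of a harmonic oscillator and that of a free rotor, leaning toward the rotor as the vibration gets softer, while zero-point energy and enthalpy remain harmonic.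
B: What does the barrier become then?
A: With that treatment the calculation yields a barrier of 30.4 kcal/mol in free energy (low modes after Grimme, 1 atm) above the reactant at its lowest located minimum at ωB97M-V/def2-TZVP//B3LYP-D3(BJ)/def2-SVP in the gas phase.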